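Start at the reactant end of the path, class, and put the reaction on the board: `C[Si:4]Cl.C[SiH:8](C)c1ccc(Cl)cc1>>C[Si@@H:4](Cl)[Si:8](C)(C)c1ccc(Cl)cc1`. The step drawn here, read from left to right, is an insertion of a silylene into the Si-H bond of a hydrosilane. The silylene in this step bears a chlorine atom on its silicon.

Now read the drawing with me, atom by atom. On the left you have two molecules. In the first, Si4 carries a methyl group and a chlorine atom, and those are its only two substituents. In the second, Si8 carries two methyl groups, a benzene ring with a chlorine atom para to the silicon, and H8. Now look at the right-hand side. Si4 keeps its methyl group and its chlorine atom, and it has two new partners, the former H8 and Si8. Si8 keeps its two methyl groups and its ring, and it has traded H8 for Si4. Written out bond by bond, Si4-Si8 forms, Si4-H8 forms and Si8-H8 breaks. You can count that on your fingers: two bonds form and one breaks, and all three involve the same three atoms, Si4, Si8 and H8. Those are the atoms to watch, and nothing on the ring or the methyl groups appears on the list of changing bonds.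

You need one convention for energies and one for bonds. Unless the sentence names something else, read every energy as electronic energy at B3LYP-D3(BJ)/def2-SVP in the gas phase and every barrier as measured from the complex of the two partners. By bond order is meant the Wiberg bond order in the IAO basis, by charge the IAO charge.

Put your finger on Si4, Si8 and H8. Once 1% of the stretch of the path in which the bonds change lies behind, the electronic energy at B3LYP-D3(BJ)/def2-SVP in the gas phase has come to 6.4 kcal/mol above the complex of the two partners; Si4-Si8 measures 2.87 Å (bond order 0.19), Si4-H8 measures 1.79 Å (0.31), Si8-H8 measures 1.53 Å (0.63).

Where does the transition state lie? The transition state is reached at 57% of the stretch of the path in which the bonds change. What do the three bonds look like at that spot? Once 57% of the stretch of the path in which the bonds change lies behind, the electronic energy at B3LYP-D3(BJ)/def2-SVP in the gas phase has come to 13.9 kcal/mol above the complex of the two partners; Si4-Si8 measures 2.43 Å (bond order 0.59), Si4-H8 measures 1.66 Å (0.60), Si8-H8 measures 1.75 Å (0.33). And how far have the bond changes come there? Judged by how far the bond changes have come at the transition state, 53% on average (under 40% early, over 60% late), the transition state is central; the per cent of the stretch says where it lies on the way, which is another measure. The path runs in one stage.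

How high is the barrier, then? In the calculation you are looking at a barrier that comes to 13.9 kcal/mol in electronic energy above the complex of the two partners at B3LYP-D3(BJ)/def2-SVP in the gas phase. Beside it stands a barrier that comes to 10.1 kcal/mol in electronic energy above the complex of the two partners at ωB97M-V/def2-TZVP//B3LYP-D3(BJ)/def2-SVP in the gas phase.

Now keep your eye on Si8-H8 and read on. Once 74% of the stretch of the path in which the bonds change lies behind, the electronic energy at B3LYP-D3(BJ)/def2-SVP in the gas phase has come to 11.6 kcal/mol above the complex of the two partners; Si4-Si8 measures 2.37 Å (bond order 0.77), Si4-H8 measures 1.59 Å (0.76), Si8-H8 measures 2.00 Å (0.16). The point at 74% of that stretch is not the path's end: its energy stands 45.3 kcal/mol above the minimum at the product end of the path. For the step as drawn you have a reaction energy that comes to -33.7 kcal/mol in electronic energy between the minima at the two ends of the path at B3LYP-D3(BJ)/def2-SVP in the gas phase.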